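`O=C(c1ccc(C(O)=O)cc1)c1ccc(cc1)[C:4]([CH:6]1[CH2:1][CH2:2][CH2:3][CH2:5][CH2:7]1)=O`

We start at the board with a cyclohexane ring and a pair of benzene rings, strung in a line by ketone carbonyls. A carbonyl bridges the benzene rings, a carboxylic acid sits on the far side of one of them, and the carbonyl carbon C4 ties the other to C6 of the cyclohexane: `O=C(c1ccc(C(O)=O)cc1)c1ccc(cc1)[C:4]([CH:6]1[CH2:1][CH2:2][CH2:3][CH2:5][CH2:7]1)=O`. The atoms we follow run round the ring as C6-C7-C5-C3-C2-C1, and C1 bonds back to C6. Our attention stays on these ring atoms, with C4 hanging from C6 outside the moving set. The motion is a cyclohexane ring passing out of its chair. C4 on C6 is equatorial in the starting chair. Behind both geometries and energies stands OrbMol v2, which is a neural network potential.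

The forecaster saw only the acyl carbon C4 on C6 as a ring substituent and judged that the ring would behave much like plain cyclohexane, with the far benzoyl and acid groups as spectators that mattered only through the electron demand at the ketone. The forecaster took the main cost of leaving the chair to be torsional, reasoning that a half-chair-like saddle forced ring carbons towards a common plane, eclipsed their hydrogens and strained the angles. C4 was a flat, trigonal carbon, and the forecaster reckoned that its carbonyl could rotate about the C6-C4 bond to hold the hydrogen on C6 eclipsed with the oxygen and avoid the hydrogens on C1 and C7. The forecaster therefore expected the acyl group to stay pseudo-equatorial through the saddle and in the twist-boat, adding only a little to the bare-ring barrier. If the path flattened the substituted carbon, the forecaster thought the changes in eclipsing would roughly cancel. The forecaster placed the twist-boat near its parent value above the chair, with the substituent on a favourable site and little flagpole contact.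

Back at the board, we set that reasoning aside and walk the path from end to end, keeping our eyes on the ring atoms. The potential aims to copy ωB97M-V in def2-TZVPD. The two minima are a chair and a twist-boat. The ring's puckering amplitude moves from 0.57 Å through 0.59 Å at the saddle to 0.78 Å. The zero is the starting minimum, with gas-phase electronic energy, save where noted. On the board we write a climb of 8.6 kcal/mol in electronic energy to the saddle point. The path was traced from a single initial conformer. Beside it we write a barrier of 8.9 kcal/mol in free energy at 298 K, low modes treated after Grimme. Now we turn back to the forecast. For the barrier in electronic energy the guess stood at 10.8 kcal/mol, 2.2 kcal/mol too high. We add a barrier of 3.7 kcal/mol in electronic energy for the way back. The end lies 4.9 kcal/mol above the start in electronic energy. In free energy at 298 K, the end minus the start is 4.6 kcal/mol. The end of the path gives the forecast its other test. The guess of 6.0 kcal/mol for the end minus the start in electronic energy lay 1.1 kcal/mol too high. Our board stops at this stretch of path. Other ways out of this chair, and the other chair, were not computed.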